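How high is the barrier when an amide carbonyl swings past its nitrogen substituents? Turn to the drawings, and you can follow the answer step by step. Both geometries and energies come from a neural network potential named OrbMol v2.

Start with `Clc1ccc(Cn2c3ccccc3c([C:4](=[O:2])[NH:6][c:3]3cnns3)[n:1]2)c(Cl)c1`, molecule A. C4 carries O2 and a carbon of a five-membered ring fused to a benzene ring, and that ring carbon is bonded to N1. A dichlorobenzyl group sits on the nitrogen next to N1. N6 carries H6 and C3, a carbon of a five-membered ring with sulfur and two nitrogens. C3 and H6 of molecule A trade places: C3 is on the side of O2 before the turn, H6 after the turn. N6-C3 of molecule A turns as well on the way.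

Then comes `CC(C)n1cnc2c(NCc3ccc(Cl)cc3)n[c:7]([NH:9][C:12](=[O:8])[CH2:11]C(C)C)nc21`, molecule B. C12 carries O8 and C11, a methylene leading to a branched end with two methyl groups. N9 carries H9 and C7, a carbon of the six-membered ring of a purine, set between two ring nitrogens. H9 and C7 of molecule B trade places: H9 is on the side of O8 before the turn, C7 after the turn. C11-C12 of molecule B turns as well on the way.

Finish with `Cc1c(C2CC2)nc2cc[c:19]([NH:13][C:15](=[O:14])[c:17]3ncc(-c4ccc(F)cc4)c[n:18]3)cn12`, molecule C. C15 carries O14 and C17, a pyrimidine carbon bonded to N18 and to a second ring nitrogen, and a fluorophenyl group sits at the far end of that ring. N13 carries H13 and C19, a carbon in the six-membered ring of a fused pair of rings that share a nitrogen. C19 and H13 of molecule C trade places: C19 is on the side of O14 before the turn, H13 after the turn. A turn about C19-N13 of molecule C comes with the motion. A turn about C15-C17 of molecule C comes with the motion.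

Each shows a rotation about the carbon-nitrogen bond in an N-aryl amide.

What does the axis do on the way up? At the saddle point C4-N6 of molecule A comes to 1.45 Å; it is 1.37 Å before the turn and 1.38 Å after the turn. At the saddle point C12-N9 of molecule B comes to 1.45 Å; it is 1.39 Å before the turn and 1.38 Å after the turn. C15-N13 of molecule C goes from 1.36 Å before the turn to 1.45 Å in the transition structure and to 1.36 Å after the turn.

What becomes of the contact between the amide hydrogen and the ring nitrogen? Before the turn the contact H6···N1 of molecule A is 2.3 Å, at the transition state 2.8 Å, after the turn 3.8 Å. Before the turn H13···N18 of molecule C is 2.1 Å, at the transition state 3.7 Å, after the turn 3.9 Å.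

Now, how do the barriers rank? The scale is gas-phase electronic energy, from the first minimum. The first number you meet is a barrier of 16.9 kcal/mol for molecule A. One starting conformer of each molecule was followed. The second minimum of molecule A sits 7.5 kcal/mol above the first. Next comes a climb of 10.8 kcal/mol to the saddle point for molecule B. The end of molecule B lies 1.5 kcal/mol above the start. Last you reach a barrier of 23.1 kcal/mol for molecule C. The second minimum of molecule C sits 6.7 kcal/mol above the first. From the lowest barrier to the highest the order is molecule B, molecule A, molecule C.

Look back at the drawings: a sulfur ring, a purine and a pyrimidine each sit on an amide. The molecules differ in more than the groups beside the axis.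

Read each number with its drawing beside it. Each molecule has one located transition state here, and others may exist.

One word remains on the origin of these numbers. The potential aims to copy ωB97M-V/def2-TZVPD.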